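Could you walk me through what this step does to its atoms, starting from the two structures?

Gladly, and we begin with the groups at the reacting atoms of the reactant, `CC(=O)O[C:8](=[CH2:4])[CH2:6][O:5][C:2](C)=[S:1]`: C2 carries a methyl group, a double bond to S1 and a single bond to O5, and O5 is joined to the methylene carbon C6. C6 stands on C8, which carries an acetate group through its oxygen and a double bond to the methylene end C4. The product is `CC(=O)O[C:8]([CH2:4][S:1][C:2](C)=[O:5])=[CH2:6]`. The step drawn here, read from left to right, is a [3,3] rearrangement of an O-allylic thiono compound to the S-allylic thiolo compound, drawn as one step.

The two sides are isomers. On the product side, S1 bridges C2 and the methylene carbon C4, and C6 is now the methylene end on C8. Now compare the two drawings bond by bond. S1-C4 is a new bond, and O5-C6 breaks. C2-O5 rises to a double bond, and S1-C2 drops to a single bond. C6-C8 rises to a double bond, and C8-C4 drops to a single bond. At the transition state, the reacting atoms S1, C2, O5, C6, C8 and C4 form a ring of six atoms, in the chair shape.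

One set of geometries, optimised at B3LYP-D3(BJ)/def2-SVP, serves both levels; a reaction energy is the difference between the reactant and the product, each at its lowest located minimum; the comparison is of electronic energies in the gas phase. This step's reaction energy reads -14.4 kcal/mol at B3LYP-D3(BJ)/def2-SVP and -16.0 kcal/mol at B3LYP-D3(BJ)/def2-TZVP: the reaction energy shifts by -1.6 kcal/mol. For this class (367 counted steps), the median shift is -2.3 kcal/mol, with eight of ten between -2.7 kcal/mol and -1.8 kcal/mol; this step, one of those counted, lies over that span. With a further step of this class in hand, take 2.3 kcal/mol off the value at B3LYP-D3(BJ)/def2-SVP, and the result estimates that step's reaction energy at B3LYP-D3(BJ)/def2-TZVP, usually to within 0.5 kcal/mol (how far that span reaches from its median); it is the shift's spread that the margin measures: how near either level comes to the true value is another matter. Applied to this step, the rule turns -14.4 kcal/mol into -16.7 kcal/mol (less 2.3 kcal/mol), against -16.0 kcal/mol at B3LYP-D3(BJ)/def2-TZVP; the difference, 0.7 kcal/mol, is outside the margin; the rule aside, 1.6 kcal/mol separates the value at B3LYP-D3(BJ)/def2-SVP from the value at B3LYP-D3(BJ)/def2-TZVP.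

How often such an estimate holds was counted on some computed cases of the class; for further cases it may hold less often.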